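`CC(=O)[C:5]#[N+:3][O-:8].c1ccc([C:6]#[CH:4])nc1`

How do the bonds change when this nitrile oxide meets this alkyne, and how large is the barrier?

Start with the ring of atoms in which the bonds change: at the saddle point the reacting atoms C5, N3, O8, C6 and C4 form a ring of five atoms, and they carry their labels through this reaction: `CC(=O)[C:5]#[N+:3][O-:8].c1ccc([C:6]#[CH:4])nc1>>CC(=O)[c:5]1[n:3][o:8][c:6](-c2ccccn2)[cH:4]1`. As drawn, from left to right, this step is a 1,3-dipolar cycloaddition of a nitrile oxide to an alkyne.

Take the left-hand molecule, `CC(=O)[C:5]#[N+:3][O-:8]`. Its chain of three reacting atoms runs C5, N3, O8. C5 is joined to N3 by a triple bond, N3 carries a formal positive charge, and O8, joined to N3 by a single bond, carries a formal negative charge. Beyond the reacting atoms, C5 bears an acetyl group, a carbonyl carbon with a methyl group on it. That carbonyl is drawn the same on both sides of the arrow.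

The partner, `[CH:4]#[C:6]c1ccccn1`, brings two reacting atoms, C4 and C6, joined by a triple bond. C4 is the end of the alkyne and bears a hydrogen. C6 bears a six-membered pyridine ring, attached through the ring carbon next to the ring nitrogen.

Now the changes. Two bonds form: C5-C4 joins carbon to carbon, and O8-C6 joins oxygen to carbon. Look at the pairing: the oxygen end of the nitrile oxide meets the carbon that bears the pyridine ring, and the carbon end meets the carbon that bears the hydrogen. C5-N3 drops from a triple to a double bond, and C4-C6 drops from a triple to a double bond. N3-O8 is drawn as a single bond on both sides.

The product, `CC(=O)[c:5]1[cH:4][c:6](-c2ccccn2)[o:8][n:3]1`, is an isoxazole: new is its five-membered ring, closed by the two new bonds, with the acetyl group on C5, the pyridine ring on C6, the hydrogen on C4, and no formal charge on N3 or O8.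

Counted from the separated molecules; in this class two molecules meet at the saddle point; all at B3LYP-D3(BJ)/def2-SVP in the gas phase, the geometries and harmonic frequencies too. Vibrations keep half a quantum each even at absolute zero: the zero-point energy; its change on the way to the saddle point goes into the barrier. This reaction's barrier: 4.2 kcal/mol in electronic energy, 4.5 kcal/mol with zero-point energy; the correction is +0.3 kcal/mol. Four in five of 118 counted reactions of the class show a correction from +0.3 kcal/mol to +1.0 kcal/mol, median +0.6 kcal/mol. Among these reactions a correction of +0.6 kcal/mol brought the electronic barrier to the one with zero-point energy, within a margin of 0.4 kcal/mol, in at least four cases in five. Here: 4.2 kcal/mol plus 0.6 kcal/mol makes 4.8 kcal/mol, against 4.5 kcal/mol computed: 0.3 kcal/mol apart, inside the margin.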